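Swap one group on a carbon that is about to gain a bond: what does that do to the barrier, and which of the new bonds shows it? Let me walk you through a case. Here is the phenyl reaction as drawn: `CO/[CH:8]=[CH:3]/[CH:2]=[CH2:5].C[C:9](c1ccccc1)=[S:7]>>CO[C@@H:8]1[CH:3]=[CH:2][CH2:5][S:7][C@:9]1(C)c1ccccc1`. You start from the diene `[CH2:5]=[CH:2]/[CH:3]=[CH:8]/OC`, with its methoxy group on C8, and the partner `C[C:9](=[S:7])c1ccccc1`, whose C9 carries a methyl group, a phenyl group and a double bond to S7. Read off what must happen. C8-C9 forms and C5-S7 forms, so a six-membered ring closes with sulfur in it. C9-S7 drops to a single bond, C8-C3 and C2-C5 drop to single bonds, and C3-C2 rises to a double bond.

Now the one change. In the second reaction the partner is `C[C:9](=[S:7])C1CC1`: a cyclopropyl group stands on C9 in place of the phenyl group, and the rest stays as it was. Where does that put the change? Directly on a reacting atom. C9 is one end of the new bond C8-C9. So what do you need to find out? How high is each barrier, and do the two new bonds respond in the same way?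

A word on the energies before we go on: the setting, unless another is named: electronic energy, ωB97M-V/def2-TZVP//B3LYP-D3(BJ)/def2-SVP, the gas phase, with a barrier measured from the separated molecules. In the calculation, from the cyclopropyl member to the phenyl member the barrier in electronic energy above the separated molecules at ωB97M-V/def2-TZVP//B3LYP-D3(BJ)/def2-SVP in the gas phase goes down by 6.7 kcal/mol, from 16.1 kcal/mol to 9.4 kcal/mol.

Compare the two saddle points now, one bond at a time. For how far the bonds have come, note that the bond orders are of Wiberg's kind, in the IAO basis, at B3LYP-D3(BJ)/def2-SVP. The changed group stands on C9. The bond to ask about next is C8-C9, which ends on that carbon. How far has it come? The share of its change in bond order that C8-C9 has made at the transition state of the phenyl member, 23%, is smaller than that at the transition state of the cyclopropyl member, 34%. And the other new bond? The share of its change in bond order that C5-S7 has made at the transition state of the phenyl member, 57%, is larger than that at the transition state of the cyclopropyl member, 49%. Which of the two stands further along in the phenyl case? At the transition state of the phenyl member, C8-C9 is less advanced than C5-S7.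

Now step back from the single bonds. What about their mean? The mean share of their change in bond order that the two forming bonds have made at the transition state of the cyclopropyl member, 41%, and that at the transition state of the phenyl member, 40%, are about the same. How evenly do they change? The synchronicity at the transition state of the phenyl member, 0.59, is smaller than that at the transition state of the cyclopropyl member, 0.81. Where on the path does each saddle point stand? The transition state is central in both members. And where does the step end? The reaction energy in electronic energy between the separate, relaxed molecules of the two sides at ωB97M-V/def2-TZVP//B3LYP-D3(BJ)/def2-SVP in the gas phase for the cyclopropyl member, -29.6 kcal/mol, is higher than that for the phenyl member, -32.4 kcal/mol. Look also at the method used for the geometries, where the barrier in electronic energy above the separated molecules at B3LYP-D3(BJ)/def2-SVP in the gas phase for the cyclopropyl member, 9.9 kcal/mol, is higher than that for the phenyl member, 2.9 kcal/mol.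

Does the barrier go along with how far C8-C9 has come?

In this pair the lower barrier in electronic energy above the separated molecules at ωB97M-V/def2-TZVP//B3LYP-D3(BJ)/def2-SVP in the gas phase goes with the smaller share of its change in bond order that C8-C9 has made at the transition state.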